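`C/[CH:5]=[CH:8]\N.O[CH2:3][CH3:6]`

An amino group sits on C8 and a methyl group on C5, the two carbons of the double bond in the enamine `C/[CH:5]=[CH:8]\N`; the partner, ethanol, `O[CH2:3][CH3:6]`, carries its hydroxyl group on C3, and its neighbour C6 is the methyl carbon. The whole step as drawn is `C/[CH:5]=[CH:8]\N.O[CH2:3][CH3:6]>>O[CH:3]=[CH2:6].C[CH2:5][CH2:8]N`. Steps of two public data sets, computed anew, with the same pattern of forming, breaking and order-changing bonds between the same elements make up its class.

Anyone who runs reductions will read this as a transfer of two hydrogens from an alcohol to a carbon-carbon double bond, with no catalyst and no other reagent drawn. Both molecules are neutral as drawn. C3 carries two hydrogens, one of them H3, and C6 carries three, one of them H6. On the enamine side, C5 and C8 carry one hydrogen each.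

Both hydrogens that travel come off carbon: the C3-H3 bond breaks and the C6-H6 bond breaks. The oxygen-hydrogen bond of ethanol stays as drawn, and so do the nitrogen-hydrogen bonds of the enamine. H3 goes to the methyl-bearing carbon, where the H3-C5 bond forms. H6 goes to the amino-bearing carbon, where the H6-C8 bond forms. In the same step C3-C6 rises to a double bond and C8-C5 drops to a single bond. At the saddle point the reacting atoms form a ring of six atoms: C3, H3, C5, C8, H6 and C6. The products are vinyl alcohol, `C=CO`, with the hydroxyl group on its new double bond, and propylamine, `CCCN`, with its carbon chain now saturated.

The geometries come from B3LYP-D3(BJ)/def2-SVP; the barriers, electronic energies in the gas phase, count from the separated molecules. This step's barrier is 56.1 kcal/mol at M06-2X/def2-TZVP and 56.6 kcal/mol at ωB97M-V/def2-TZVP: it moves by +0.5 kcal/mol. The class's own record, 71 steps computed alike: a median move of +0.4 kcal/mol, eight of ten from -0.2 kcal/mol to +1.1 kcal/mol: this step lies inside that span. The class's median move, +0.4 kcal/mol, is small: what counts on a next step of this class computed alike is the allowance: the barrier at M06-2X/def2-TZVP with the median added came within 0.7 kcal/mol of the barrier at ωB97M-V/def2-TZVP in eight of ten or more of these steps. This step's own sum, 56.5 kcal/mol, misses its barrier at ωB97M-V/def2-TZVP by 0.1 kcal/mol: within the allowance; with nothing added the two barriers lie 0.5 kcal/mol apart; this step is one of the 71 steps counted.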